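The question is how high the barrier of the step `O=C(/[CH:8]=[CH:1]/C=C(\C)CCC=C(C)C)NC(C)C.[CH:3]1=[CH:5]C[CH:2]=[CH:4]1.c1ccccc1Nc1c(c(=O)c1=O)Nc1ccccc1>>CC(NC([C@@H:8]1[C@H:2]2[CH:4]=[CH:3][C@H:5](C2)[C@H:1]1/C=C(/CCC=C(C)C)C)=O)C.c1(Nc2ccccc2)c(c(c1=O)=O)Nc1ccccc1` lies and how long the bonds C1-C5 and C8-C2 are at the transition state.

The forecaster's first thought was that the diphenylsquaramide would stay bound through its two nitrogen-hydrogen donors to the amide carbonyl oxygen and would leave unchanged. It reasoned that the cyclopentadiene would add across the alkene beside the amide in one concerted act. The forecaster was shown the drawings, the changing bonds, the method and what was asked, and no number.

The forecaster assumed that the barrier would hold no cost for bringing the partners together. The forecaster argued that an amide should be a weak acceptor because its nitrogen would donate into the carbonyl. It expected conjugation with the trisubstituted alkene and the substituent on C1 to deactivate the reacting alkene further. The forecaster reasoned that double binding at the carbonyl oxygen would lower the acceptor orbital and win back part of the barrier. It judged that the stabilised partners might offset some of this gain. The forecaster thought that a pre-organised diene should ease the addition.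

The forecaster reasoned that carbonyl polarisation would make C1 the more electrophilic end and would put C1-C5 ahead of C8-C2 at the saddle point. It expected the binding at the oxygen to increase this polarisation. The forecaster argued that the alkenyl group on C1 would oppose this, since it could stabilise charge or radical character at C1 and favour some bonding at C8. The forecaster concluded that the transition state should be only moderately asynchronous.

This is a Diels-Alder reaction of an unsaturated carbonyl compound with a squaramide beside it. As drawn, C8 bears the amide carbonyl carbon, C1 bears the alkenyl chain, and C5 and C2 are the ends of the diene in the cyclopentadiene ring. C1-C5 and C8-C2 are the new bonds. In the product, C1-C8, C5-C3 and C4-C2 drop to single bonds, and C3-C4 becomes double.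

Both energies and geometries were computed with the neural network potential OrbMol v2. The potential approximates ωB97M-V with def2-TZVPD. Geometries and energies both include a correction from a small network taught on related steps at the potential's target DFT level. Throughout, numbers mean gas-phase electronic energy, measured from the minimum at the start of the path; in that minimum the molecules form one complex. This step has a 23.7 kcal/mol barrier. The blind guess of 17.0 kcal/mol for the barrier proved 6.7 kcal/mol too low. For the step as a whole, the computation returns a reaction energy of -15.8 kcal/mol, from the first minimum to the last, the products lying together as one complex. The start is one located arrangement of the partners, in one conformer, which need not be the lowest.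

Now the bonds themselves: bond orders are Wiberg's, computed with GFN2-xTB. The substrate's alkene shows a C1-C8 bond order of 1.39 at the saddle. The diene part shows a C5-C3 bond order of 1.43, a C3-C4 bond order of 1.41 and a C4-C2 bond order of 1.47. The forming bonds show a C1-C5 bond order of 0.36 and a C8-C2 bond order of 0.30.

The finished bonds appear as C1-C5 at 1.56 Å at the path's end and C8-C2 at 1.57 Å in the path's last minimum. The optimised saddle structure has a C1-C5 distance of 2.12 Å in the transition structure. The forecast of 2.12 Å for C1-C5 came out right to the printed digit. For the other forming bond, the same structure has C8-C2 at 2.26 Å in the transition structure. The guess of 2.40 Å for C8-C2 ended up 0.14 Å too long. Not drawn is a hydrogen bond at all three points, from a hydrogen on nitrogen of the diphenylsquaramide to a carbonyl oxygen (two bonds from C8). A hydrogen bond that is not drawn joins another hydrogen on nitrogen of the diphenylsquaramide to a carbonyl oxygen (two bonds from C8) at all three points. The carbonyl group on the alkene lies away from the diene (exo), and the other approach is not told here.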